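Two bonds change in `c1ccc2c(c1)n(c1c2C(=O)c2c[n:5]c3ccccc3c2C1=O)C(C)C.C[CH2:2][Br:7]>>c1ccc2c3c(n(C(C)C)c2c1)C(c1c2c(cccc2)[n+:5]([CH2:2]C)cc1C3=O)=O.[Br-:7]`: N5-C2 forms and C2-Br7 breaks. What happens here is a substitution of halide by the ring nitrogen of a pyridine-type ring. In the substrate, N5 is a ring nitrogen in a six-membered ring, bonded to two ring carbons and carrying no substituent; the isopropyl group stands on the other ring nitrogen, and the molecule has two carbonyl groups. In the bromoethane, C2 is the methylene carbon, bonded to a methyl group and to Br7. In the products, N5 bears an ethyl group and a positive formal charge, and Br7 is bromide.

Anyone planning this step wants one number. How large is the barrier? Is that really one number, or does the answer depend on the kind of energy quoted and on where the count begins?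

To put heights on these questions, energies are gas-phase electronic energy, measured from the isolated molecules, save where noted. Geometries and energies are those of OrbMol v2 (a neural network potential). On that footing the step has a barrier of 30.0 kcal/mol above the isolated molecules, in electronic energy. A single initial conformer underlies the barrier.

Now the kind of energy. The low-mode treatment after Grimme gives each vibration an entropy between that of a harmonic oscillator and that of a free rotor, the softer the vibration the closer to the rotor, while zero-point energy and enthalpy stay harmonic. Free energy (298 K, 1 atm, low modes treated after Grimme) in place of electronic energy lifts the barrier counted from the isolated molecules by 13.8 kcal/mol. That gives the step a barrier of 43.8 kcal/mol above the separated molecules, in free energy.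

The other choice is where to count from. The substrate and the bromoethane are two molecules, and they can be taken as separate or as a bound pair of partners. The same saddle point then shows a barrier of 33.0 kcal/mol above the complex of both partners, in electronic energy. Counting from the partners' complex instead of the isolated molecules adds 3.0 kcal/mol to the electronic barrier. In free energy, this saddle point carries a barrier of 35.5 kcal/mol above the complex of the two partners, in free energy. The potential imitates ωB97M-V with def2-TZVPD.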